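In `F/[CH:4]=[CH:9]/[CH:3]=[CH2:6].CO/[CH:7]=[CH:5]/C=O>>CO[C@H:7]1[C@@H:4](F)[CH:9]=[CH:3][CH2:6][C@@H:5]1C=O`, the groups on the reacting carbons are easy to read: a fluorine sits on C4 at one end of the diene, a methoxy group sits on C7 of the alkene, and a formyl group sits on C5, the other alkene carbon. The far end of the diene, C6, is a plain methylene carrying no group, and the inner diene carbons C9 and C3 each carry one hydrogen. The methylene end reaches across to the formyl-bearing carbon, and C6-C5 forms. The fluorine-bearing end reaches across to the methoxy-bearing carbon, and C4-C7 forms. In the same step, C5-C7 drops to a single bond, C9-C4 drops to a single bond, C6-C3 drops to a single bond, and C3-C9 rises to a double bond. The product has a new ring of six carbons, in which C4 now bears the fluorine, C7 the methoxy group, C5 the formyl group, and C6 two hydrogens. The path at hand is the exo one, with the formyl group as the reference, and its carbonyl group is s-cis.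

We have computed 31 reactions of this reaction's class ourselves and counted them into a card (the numbers of one class's reactions, counted together); as drawn, each of them is a Diels-Alder reaction; all of them pair a 1-substituted open-chain diene with an (E)-1,2-disubstituted alkene; the card takes, of each reaction, the path that puts the dienophile's carbonyl or cyano group on its double bond exo (away from the diene's inner carbons) and places the carbon that bears it 1,3 to the diene's substituted carbon on the new ring; each holds 10 to 11 non-hydrogen atoms in all. The setting: electronic energy, ωB97M-V/def2-TZVP//B3LYP-D3(BJ)/def2-SVP, the gas phase; a barrier is measured from the separated molecules. The card's barriers have a median of 20.1 kcal/mol; eight of ten lie between 17.6 kcal/mol and 25.6 kcal/mol. The card checks itself: one member is left out and estimated by the median of the rest, and so each in turn; the mean miss is 2.7 kcal/mol, and for 45% of the members the estimate comes within two kcal/mol. Estimated from the other members alone, this reaction's barrier is 20.1 kcal/mol. The calculation on this reaction itself puts the barrier at 22.4 kcal/mol. The range of eight in ten of the card's barriers has this one inside it. The estimate stands 2.3 kcal/mol too low, which is about as large as the 2.7 kcal/mol that the card errs by on the mean. The two forming bonds go by length on the card: the shorter of each reaction with the shorter ones, the longer with the longer; at the saddle point, the shorter forming bond (C4-C7 here) measures 2.10 Å to 2.20 Å in eight of ten of the card's reactions, 2.15 Å by the card's estimate and 2.11 Å in the calculation; the longer forming bond (C6-C5 here) measures 2.25 Å to 2.41 Å in eight of ten of the card's reactions, 2.34 Å by the card's estimate and 2.31 Å in the calculation.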